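`CN(C)C(=O)[C@H]1O[C@H]1[C:6](c1ccccc1)=[O:2].[IrH+:5]<-1<-2<-3<-45(<-[NH2:4]CC[N:1]5S(=O)(C)=O)<-[c]5([c]4(C)[c]1([c]2(C)[c-]53C)C)C`

The epoxide ring, the dimethylamide group on it and the phenyl group on C6 stay the same on both sides of the step: `CN(C)C(=O)[C@H]1O[C@H]1[C:6](c1ccccc1)=[O:2].[IrH+:5]<-1<-2<-3<-45(<-[NH2:4]CC[N:1]5S(=O)(C)=O)<-[c]5([c]4(C)[c]1([c]2(C)[c-]53C)C)C>>CN(C)C(=O)[C@H]1O[C@H]1[C@H:6](c1ccccc1)[OH:2].[Ir+:5]<-1<-2<-3<-45([N:1](S(=O)(C)=O)CC[NH:4]5)<-[c]5([c]1([c]2(C)[c]3([c-]54C)C)C)C`. In kind, the step is a transfer of two hydrogens, one from iridium and one from nitrogen, to a carbonyl group. At the start Ir5 bears pentamethylcyclopentadienyl and a mesylated ethylenediamine. The two nitrogens and their ethylene bridge form a chelate ring on Ir5 throughout, H5 sits on the metal, and N4 carries H4 beside a second hydrogen that it keeps. Structures and energies come from OrbMol v2, which is a neural network potential. In the drawing C6-H5 and O2-H4 form while Ir5-H5 and N4-H4 break. This is a single step of the cycle, from a complex taken as formed. The whole is neutral, as the charges drawn on the metal and on its ring cancel, and the two molecules lie together as one complex at the start and at the end. The aromatic ring on C6 points away from the ring ligand of Ir5, and the opposite arrangement was not computed. The drawing gives C6 a defined configuration at the end, next to the two defined epoxide carbons.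

The forecaster had the structures, the type of step, the method and a remark on the start, but no number. The forecaster took the hydride for electron-rich, as the ring ligand donated strongly, although iridium held H5 firmly and the mesyl group on N1 drew density away, which made H4 on N4 more acidic and the hydride a little less eager to leave. From that balance the forecaster reasoned that the transfer was concerted, asynchronous and outer-sphere, running through a cyclic arrangement, with H4 already hydrogen-bonded to O2, the hydride leading and the proton following late. The carbonyl seemed activated by the epoxide oxygen and, further along, by the amide, while the phenyl group, conjugated with the carbonyl, gave part of that back once C6 began to pyramidalise. The forecaster added a little to the barrier for the attractive contact forfeited between the arene and the methyl groups of the ring ligand, and judged steric clash mild. The forecaster reasoned that a start already held together by a hydrogen bond carried no entropy or association penalty, which argued for a small barrier, and it judged that the lack of anything around the complex to stabilise the separating charges kept the barrier from being smaller still. The saddle point was therefore pictured as moderately early, with the metal-hydrogen bond stretched only a little and the new carbon-hydrogen bond still long.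

The calculation follows the step from the hydride complex to the alcohol complex. OrbMol v2 was fitted to ωB97M-V/def2-TZVPD, and a small network taught at this level on similar steps corrected its electronic energies. Electronic energies include no zero-point energy, while a hydrogen moves in this step. The measure is gas-phase electronic energy, from the first minimum. The path crosses a saddle point 15.5 kcal/mol above the start. The start is one located arrangement of the partners, in one conformer, which need not be the lowest. The end lies at 0.6 kcal/mol against the start, which counts as level. For the barrier the forecast came to 9.0 kcal/mol, 6.5 kcal/mol too low. The bond lengths trace the same passage. Ir5-H5 passes from 1.59 Å at the outset to 2.00 Å at the top, and at the top C6-H5 is 1.20 Å, at the finish 1.10 Å. N4-H4 is 1.02 Å at the outset and 1.10 Å at the top, and O2-H4 is 1.00 Å at the finish. The hydride still bridges metal and carbon at the saddle point, nearer to carbon, while the proton is on the move. No length is given for O2-H4 at the saddle, where the method is less sure. The angle N4-H4-O2 is 164° at the top. At the outset O2-C6 is 1.22 Å, at the top 1.32 Å, at the finish 1.40 Å. Ir5-N4 moves from 2.13 Å at the outset to 2.09 Å at the top and to 1.98 Å at the finish, and at the outset Ir5-N1 is 2.14 Å, at the top 2.07 Å, at the finish 2.01 Å. On C6-H5 at the transition state the forecaster offered 1.58 Å, which is 0.38 Å too long, and the guess for Ir5-H5 at the saddle point, 1.71 Å, came out 0.29 Å too short.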